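The question: how high is the barrier of the step `CC[S-:5].C[CH2:8][N+:2](C)(C)C>>CC[S:5][CH2:8]C.C[N:2](C)C`, how long are its changing bonds at the transition state, and what does that transition state look like?

The forecaster could see only the structures, the bonds that change, the level and the medium; it could see no number of the calculation. The step drawn here, read from left to right, is a bimolecular nucleophilic substitution at an onium salt by an anion. Partner A is `CC[S-:5]`, which bears S5, and partner B is `C[CH2:8][N+:2](C)(C)C`, which bears N2 and C8. In the drawn structures S5 bears the negative charge, N2 bears the positive charge and C8 is the methylene carbon bonded to N2. The bond S5-C8 forms and the bond C8-N2 breaks. The products are `CCSCC` and `CN(C)C`.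

The forecaster pictured the sulfur attacking C8 from the side opposite the nitrogen. It reasoned that the thiolate sulfur would be a soft nucleophile and a good match for a carbon centre. The forecaster thought the ammonium group a reasonable leaving group because the amine would leave neutral and stable. It argued that the carbon-nitrogen bond would be strong and that the group would be poorer than a halide or a sulfonate. The forecaster reasoned that an anion and a cation going to two neutral molecules would give up some of their solvation. The forecaster assumed that the meeting of two molecules would cost entropy at the standard state. From all this the forecaster inferred a figure for the barrier. The forecaster expected C8-N2 to be stretched appreciably at the transition state, and it expected S5-C8 to be still long. The forecaster concluded that the transition state would be central because the leaving group would be mediocre and the step clearly exergonic.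

The calculation locates a saddle point with a single imaginary frequency of 480i cm-1. Along the path the bonds change in one stage. Take the sulfur side. The product end of the path has S5-C8 measuring 1.84 Å at the product end of the path. The optimised transition state has S5-C8 measuring 2.57 Å at the transition state. The forecast of 2.50 Å for S5-C8 came out 0.07 Å too short, which counts as a hit. The nitrogen side starts from C8-N2 measuring 1.52 Å at the reactant end of the path. Next comes C8-N2 measuring 2.11 Å at the transition state. The forecast of 2.10 Å for C8-N2 came out 0.01 Å too short, which counts as a hit. The three reacting atoms form an angle S5-C8-N2 of 160° at the transition state.

How far have the bonds come? The charges are IAO charges and the bond orders are of Wiberg's kind, in the IAO basis, at B3LYP-D3(BJ)/ma-def2-SVP (with p functions on hydrogen). The optimised structure carries a bond order of 0.42 for S5-C8 at the transition state and a bond order of 0.39 for C8-N2. S5-C8 has made 41% of its change in bond order, and C8-N2 has made 57% of its change in bond order. On average the two forming and breaking bonds stand at 49% of their change in bond order. The blind forecast that the transition state would be central holds: this is a central transition state.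

Between the partners, partner A has given up 0.36 e of charge at the transition state and partner B has taken up 0.36 e of charge at the transition state. On the sulfur atom, the reactant end has a charge of -0.86 e on S5 at the reactant end of the path, and the transition state has a charge of -0.59 e on S5 at the transition state. On the orbital side, the gap from the HOMO of partner A to the LUMO of partner B at B3LYP-D3(BJ)/ma-def2-SVP (with p functions on hydrogen), 5.0 eV, is smaller than the gap from the HOMO of partner B to the LUMO of partner A at B3LYP-D3(BJ)/ma-def2-SVP (with p functions on hydrogen), 10.7 eV.

Now the energy. The level is ωB97X-D/def2-TZVP//B3LYP-D3(BJ)/ma-def2-SVP (with p functions on hydrogen) in a conductor-like polarizable continuum model of acetonitrile, the energies are given in free energy (low modes after Grimme, 1 M) and a barrier is counted from the separated molecules, unless something else is named; the geometries were optimised in that medium too. How does the electronic cost divide between the partners? The electronic distortion energy of partner B at B3LYP-D3(BJ)/ma-def2-SVP (with p functions on hydrogen) in a conductor-like polarizable continuum model of acetonitrile, 35.0 kcal/mol, is larger than that of partner A, 0.1 kcal/mol. The 0.1 kcal/mol of electronic energy to distort partner A, the 35.0 kcal/mol of electronic energy to distort partner B and the electronic interaction energy of -14.0 kcal/mol between them add up to the barrier of 21.1 kcal/mol in electronic energy above the separated molecules at B3LYP-D3(BJ)/ma-def2-SVP (with p functions on hydrogen) in a conductor-like polarizable continuum model of acetonitrile. The overall step has a reaction energy of -15.0 kcal/mol in free energy (low modes after Grimme, 1 M) between the separate, relaxed molecules of the two sides at ωB97X-D/def2-TZVP//B3LYP-D3(BJ)/ma-def2-SVP (with p functions on hydrogen) in a conductor-like polarizable continuum model of acetonitrile.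

Last comes the barrier. With the saddle point and the minima on both sides kept as optimised at B3LYP-D3(BJ)/ma-def2-SVP (with p functions on hydrogen), the barrier in free energy (low modes after Grimme, 1 M) above the separated molecules in a conductor-like polarizable continuum model of acetonitrile comes to 28.2 kcal/mol at B3LYP-D3(BJ)/ma-def2-SVP (with p functions on hydrogen), 25.4 kcal/mol at B3LYP-D3(BJ)/def2-TZVP, 33.2 kcal/mol at M06-2X/def2-TZVP, 32.0 kcal/mol at ωB97M-V/def2-TZVP and 33.3 kcal/mol at ωB97X-D/def2-TZVP. The blind forecast of 20.0 kcal/mol for the barrier in free energy (low modes after Grimme, 1 M) above the separated molecules at ωB97X-D/def2-TZVP//B3LYP-D3(BJ)/ma-def2-SVP (with p functions on hydrogen) in a conductor-like polarizable continuum model of acetonitrile came out 13.3 kcal/mol too low.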